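Frontier orbitals come first, and for those the two molecules need names: partner A is `[N-:9]=[N+:1]=[N:6]c1ccc(F)cc1`, which bears N1, N6 and N9, and partner B is `CO/[CH:5]=[CH:2]/C=O`, which bears C2 and C5. One convention for everything in these notes: unless something else is named, an energy here is an electronic energy at ωB97M-V/def2-TZVP on geometries from B3LYP-D3(BJ)/def2-SVP in the gas phase and a barrier is counted from the separated molecules.

Partner A has the HOMO of partner A at -6.4 eV at B3LYP-D3(BJ)/def2-SVP and the LUMO of partner A at -1.2 eV at B3LYP-D3(BJ)/def2-SVP. Partner B has the HOMO of partner B at -6.7 eV at B3LYP-D3(BJ)/def2-SVP and the LUMO of partner B at -1.3 eV at B3LYP-D3(BJ)/def2-SVP. Which pairing of an occupied orbital with an empty one across the two molecules has the narrower gap? Setting each HOMO against the other partner's LUMO, the gap from the HOMO of partner A to the LUMO of partner B at B3LYP-D3(BJ)/def2-SVP, 5.1 eV, is smaller than the gap from the HOMO of partner B to the LUMO of partner A at B3LYP-D3(BJ)/def2-SVP, 5.5 eV.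

Now the drawn step, with labels: `Fc1ccc([N:6]=[N+:1]=[N-:9])cc1.CO/[CH:5]=[CH:2]/C=O>>CO[C@H:5]1[N:9]=[N:1][N:6](c2ccc(F)cc2)[C@@H:2]1C=O`. The step drawn here, read from left to right, is a 1,3-dipolar cycloaddition of an azide to an alkene.

Reading the left side: N6 carries the fluorinated benzene ring, N1 is the middle atom of the nitrogen chain and N9 is its end atom. C5 carries the methoxy group, C2 carries the aldehyde group, and C2-C5 is the double bond. Reading the right side: N6-C2 and N9-C5 are new bonds, and they close a five-membered ring of N6, N1, N9, C5 and C2. C2-C5 drops to a single bond, and N6-N1 drops to a single bond. Nothing is drawn as breaking outright.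

Still open: how long are the new bonds at the transition state, how far has each come, which partner gives up charge, what does the bending cost, how high is the barrier, and where does the step end?

The optimised saddle point, s-trans at the aldehyde group, has N6-C2 at 2.09 Å and N9-C5 at 2.03 Å at the transition state. For comparison, the path ends with N6-C2 at 1.46 Å at the product end of the path and N9-C5 at 1.49 Å.

One more convention: bond orders are Wiberg bond orders in the IAO basis and charges are IAO charges, at B3LYP-D3(BJ)/def2-SVP. N6-C2 has made 36% of its change in bond order at the transition state, and N9-C5 has made 44% of its change in bond order. The two forming bonds have made 40% of their change in bond order on average, and the transition state is central. Of the bonds already present in the partners, the optimised structure has a bond order of 1.40 for N6-N1 at the transition state, a bond order of 1.34 for C2-C5 and a bond order of 2.01 for N9-N1. Along the path the bonds change in one stage.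

Which partner gives electrons? In the calculation, partner B has given up 0.07 e of charge at the transition state, and partner A has taken up 0.07 e of charge at the transition state.

What does it cost to bend each partner into shape? The electronic distortion energy of partner B at B3LYP-D3(BJ)/def2-SVP in the gas phase, 13.1 kcal/mol, is smaller than that of partner A, 27.0 kcal/mol. Once bent, the two partners meet with an electronic interaction energy of -21.9 kcal/mol between the two distorted partners at the transition state at B3LYP-D3(BJ)/def2-SVP in the gas phase. The 27.0 kcal/mol of electronic energy to distort partner A, the 13.1 kcal/mol of electronic energy to distort partner B and the electronic interaction energy of -21.9 kcal/mol between them add up to the barrier of 18.2 kcal/mol in electronic energy above the separated molecules at B3LYP-D3(BJ)/def2-SVP in the gas phase.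

And the barrier by the convention of these notes? The calculation gives a barrier of 24.4 kcal/mol above the separated molecules, in electronic energy at ωB97M-V/def2-TZVP//B3LYP-D3(BJ)/def2-SVP in the gas phase. Computed, the step ends with a -21.3 kcal/mol reaction energy between the separate, relaxed molecules of the two sides, in electronic energy at ωB97M-V/def2-TZVP//B3LYP-D3(BJ)/def2-SVP in the gas phase.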